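`N[CH2:1][C-:3]=[NH2+:7]`

What has to be settled before any energy is quoted? Which atoms take part. The bonds change in a ring of three atoms at the saddle point: C1, C3 and the hydrogen H1 that passes between the two carbons. The whole step is `N[CH2:1][C-:3]=[NH2+:7]>>N/[CH:1]=[CH:3]\[NH2:7]`.

Read the starting structure `N[CH2:1][C-:3]=[NH2+:7]`. C1 carries an amino group and H1, and it is joined to C3. C3 bears a formal negative charge and is drawn with a double bond to N7, which bears the formal positive charge. In the product `N/[CH:1]=[CH:3]\[NH2:7]` both charges are gone. The former H1 now stands on C3, so C3-H1 forms and C1-H1 breaks. N7-C3 drops to a single bond, and C3-C1 rises to a double bond. It is a shift of one hydrogen from a carbon to its neighbour, and nothing else in the skeleton is touched.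

A sceptic then asks where the geometries come from. The saddle point and the minima on both sides of it were optimised at B3LYP-D3(BJ)/def2-SVP; every other level enters as a single point on those structures. A convention is needed as well: unless something else is named, an energy here is an electronic energy at B3LYP-D3(BJ)/def2-SVP in the gas phase, and a barrier is counted from the minimum at the reactant end of the path.

How high is the climb for H1 at the level that found the geometries? The calculation gives a barrier of 24.1 kcal/mol in electronic energy above the minimum at the reactant end of the path at B3LYP-D3(BJ)/def2-SVP in the gas phase.

That is one number from one level. What do the other levels make of the same climb? How much does the barrier move when the dispersion term is left out, and how much when functional and basis set are both exchanged? Taking the levels in turn, with the saddle point and the minima on both sides kept as optimised at B3LYP-D3(BJ)/def2-SVP, the barrier in electronic energy above the minimum at the reactant end of the path in the gas phase comes to 24.0 kcal/mol at B3LYP/def2-SVP, 24.2 kcal/mol at M06-2X/def2-TZVP, 25.1 kcal/mol at ωB97M-V/def2-TZVP and 24.1 kcal/mol at B3LYP-D3(BJ)/def2-SVP.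

And the energy between the two ends of the path? At the level of the geometries the calculation gives a reaction energy of -32.5 kcal/mol in electronic energy between the minima at the two ends of the path at B3LYP-D3(BJ)/def2-SVP in the gas phase. Next comes a reaction energy of -32.4 kcal/mol in electronic energy between the minima at the two ends of the path at B3LYP/def2-SVP//B3LYP-D3(BJ)/def2-SVP in the gas phase. The third level yields a reaction energy of -32.5 kcal/mol in electronic energy between the minima at the two ends of the path at M06-2X/def2-TZVP//B3LYP-D3(BJ)/def2-SVP in the gas phase. The fourth yields a reaction energy of -30.3 kcal/mol in electronic energy between the minima at the two ends of the path at ωB97M-V/def2-TZVP//B3LYP-D3(BJ)/def2-SVP in the gas phase.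

What remains is the size of each move of the barrier against the geometries' own level. For the plain functional, going from B3LYP-D3(BJ)/def2-SVP to B3LYP/def2-SVP//B3LYP-D3(BJ)/def2-SVP, in electronic energy in the gas phase, moves the barrier, counted from the minimum at the reactant end of the path, by 0.1 kcal/mol, which counts as about the same. For the next functional with its own basis set, going from B3LYP-D3(BJ)/def2-SVP to M06-2X/def2-TZVP//B3LYP-D3(BJ)/def2-SVP, in electronic energy in the gas phase, moves the barrier, counted from the minimum at the reactant end of the path, by 0.1 kcal/mol, which counts as about the same.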